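The bonds to be made and broken in `O[C:3]1([C:2]2(O)O[CH2:5]2)C[O:6]1>>O[C:3]1=[C:2](O)O[CH2:5][O:6]C1` are these: C5-O6 forms, C2-C5 and C3-O6 break. A class here gathers steps in which the same bonds change; in this step a carbon-oxygen bond forms, a carbon-carbon bond breaks, a carbon-oxygen bond breaks and a carbon-carbon single bond becomes a double bond; its fellow members are steps that start from one molecule, from two public data sets, recomputed here. The sorting looks at the changing bonds and at which of them share an atom, at nothing beyond in the molecule; the members hold up to 10 non-hydrogen atoms. The starting material is two three-membered rings, each of two carbons and one oxygen, joined by the C2-C3 bond. C2 carries a hydroxyl group, the oxygen of its own ring and the methylene C5. C3 carries a hydroxyl group, O6 and an unlabelled methylene, the third member of its ring. Neither C2 nor C3 bears a hydrogen. Reactant and product are isomers, and neither carries a formal charge. At the saddle point the reacting atoms C2, C3, O6 and C5 make a ring of four atoms. Both three-membered rings are gone in the product, which is a single six-membered ring with two oxygens in it. C5 is now the methylene between those two oxygens, bonded to O6 and to the oxygen that C2 held in the reactant. C2-C3 rises to a double bond inside the new ring. C2 now bears its hydroxyl group and that ring oxygen, and C3 bears its hydroxyl group and the methylene that holds O6. Geometries from B3LYP-D3(BJ)/def2-SVP; on them electronic energies in the gas phase, barriers from the minimum at the reactant end of the path. The barrier of this step: 66.2 kcal/mol at B3LYP-D3(BJ)/def2-SVP; 73.7 kcal/mol at ωB97M-V/def2-TZVP; the move, +7.5 kcal/mol. Its class, 343 steps computed alike, has a median of +3.6 kcal/mol for that change, with eight of ten from +0.9 kcal/mol to +6.6 kcal/mol: this step lies over the upper end of that span. With the median of the class added, the barrier at B3LYP-D3(BJ)/def2-SVP met the one at ωB97M-V/def2-TZVP within 3.0 kcal/mol in eight of ten or more of the counted steps; the same sum and allowance serve for a next step computed alike. With nothing added this step's barriers at B3LYP-D3(BJ)/def2-SVP and at ωB97M-V/def2-TZVP lie 7.5 kcal/mol apart; once the median is added the distance is 3.9 kcal/mol (the sum: 69.8 kcal/mol): outside the allowance. This step is itself among the 343 steps counted.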